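The diazo compound `CC[C:6](C)=[N+:1]=[N-:7]` carries a methyl group and an ethyl group on C6, with N1 next to C6 and N7 at the terminus; as drawn, N1 bears the formal positive charge and N7 the formal negative one. The partner `C/[CH:2]=[CH:3]\CC#N` carries a methyl group on C2 and, on C3, a methylene that leads to the cyano group, and both substituents are drawn on the same side of the double bond. The product drawn is `CC[C@@:6]1(C)[N:1]=[N:7][C@H:2](C)[C@@H:3]1CC#N`, which holds a five-membered ring. The ring atoms are C6, N1, N7, C2 and C3, with no formal charge left and a double bond between the two nitrogens.

The step drawn here, read from left to right, is a 1,3-dipolar cycloaddition of a diazo compound to an alkene.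

Two bonds form, C6-C3 and N7-C2. C6-N1 drops to a single bond. C3-C2 drops to a single bond. C6 then holds the methyl group, the ethyl group, N1 and C3. The substituents of the alkene stay on C2 and C3, which are adjacent ring atoms, and C6 stands next to C3. What the drawing leaves open is the course of the path, and for that the calculation is the source.

Here, by bond order is meant the Wiberg bond order in the IAO basis, by charge the IAO charge. Unless something else is named, barriers are counted from the complex of the two partners and given in electronic energy, in the gas phase, at B3LYP-D3(BJ)/def2-SVP. The pairs to read along the path are C6 with C3 and N7 with C2. At 1% of the stretch of the path in which the bonds change, the electronic energy at B3LYP-D3(BJ)/def2-SVP in the gas phase is 6.4 kcal/mol above the complex of the two partners, with C6-C3 at 2.75 Å (bond order 0.05), N7-C2 at 2.63 Å (0.06).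

Where does the transition state lie? 42% of the stretch of the path in which the bonds change lies before the transition state. The two forming bonds have made 34% of their change in bond order at the transition state, on average: by that measure (under 40% early, over 60% late) it is early; where it lies on the way, in per cent of the stretch, is another measure. How high does it stand? For the transition state the calculation gives a 15.7 kcal/mol barrier at B3LYP-D3(BJ)/def2-SVP in the gas phase, in electronic energy, above the complex of the two partners. Beside it stands a 17.0 kcal/mol barrier at ωB97M-V/def2-TZVP//B3LYP-D3(BJ)/def2-SVP in the gas phase, in electronic energy, above the complex of the two partners.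

Beyond the transition state, the bonds to read are again C6-C3 and N7-C2. At 74% of the stretch of the path in which the bonds change, the electronic energy at B3LYP-D3(BJ)/def2-SVP in the gas phase is 2.0 kcal/mol above the complex of the two partners, with C6-C3 at 1.93 Å (bond order 0.76), N7-C2 at 1.89 Å (0.71). At 74% of that stretch the path is not yet at its end: the energy there lies 30.1 kcal/mol above the minimum at the product end of the path. Over the whole step the calculation gives a -28.1 kcal/mol reaction energy at B3LYP-D3(BJ)/def2-SVP in the gas phase, in electronic energy, between the minima at the two ends of the path.

Do C6-C3 and N7-C2 change together, or one after the other? Along the path C6-C3 and N7-C2 change together. Bond by bond, C6-C3 is half changed at 52% of the stretch of the path in which the bonds change, and N7-C2 is half changed at 55% of that stretch. At the transition state, C6-C3 and N7-C2 are about equally far along. The path runs in one stage. B3LYP-D3(BJ)/def2-SVP puts this step's reaction energy too high: on the same geometries ωB97M-V/def2-TZVP gives -37.3 kcal/mol.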